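Start with what sits on the reacting atoms in `[BH3-:7][NH3+:4].C/[N:6]=[CH:8]/CCC#N>>[BH2:7][NH2:4].C[NH:6][CH2:8]CCC#N`. In the amine borane, B7 carries H7 and two further hydrogens, N4 carries H4 and two further hydrogens, and B7 and N4 are bonded to each other. B7 bears the formal negative charge and N4 the formal positive one. In the imine, N6 bears a methyl group, and C8 bears one hydrogen and a chain of two methylene groups ending in the cyano group. As drawn, from left to right, this step is a transfer of two hydrogens from an amine borane to an imine. Reading the two sides, H7 leaves B7 for C8 and H4 leaves N4 for N6. So H7-C8 and H4-N6 form, B7-H7 and H4-N4 break, and C8-N6 drops to a single bond.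

The forecaster pictured C8 as the electron-poor end of the imine and N6 as the basic end. It reasoned that H7 would go to C8 as a hydride-like hydrogen and that H4 would go to N6 as a proton-like one. It reasoned that this matched polarity should give a barrier below that of the same transfer to a plain alkene. It thought that the developing boron-nitrogen double bond should help the transition state. The forecaster judged that the alkyl groups on C8 and N6 should make the imine less electrophilic and push the barrier up somewhat. It thought the cyano group too remote to count for much. The forecaster assumed that giving up two hydrogens would be roughly energy-neutral for the amine borane, and it reasoned that turning the imine double bond into single bonds should be clearly downhill.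

Before any energy, the ground rules: energies are given in electronic energy at ωB97M-V/def2-TZVP//B3LYP-D3(BJ)/def2-SVP in the gas phase and a barrier is counted from the separated molecules, unless something else is named. The calculation gives a barrier of 12.6 kcal/mol at ωB97M-V/def2-TZVP//B3LYP-D3(BJ)/def2-SVP in the gas phase, in electronic energy, above the separated molecules. On the height of this climb, the blind forecast of 22.0 kcal/mol for the barrier in electronic energy above the separated molecules at ωB97M-V/def2-TZVP//B3LYP-D3(BJ)/def2-SVP in the gas phase turned out 9.4 kcal/mol too high.

That count starts from the two molecules on their own. The two partners can also be counted from the complex they form, the minimum at the reactant end of the path. From that complex the same saddle point carries a barrier of 23.6 kcal/mol at ωB97M-V/def2-TZVP//B3LYP-D3(BJ)/def2-SVP in the gas phase, in electronic energy, above the complex of the two partners. Counted from the complex of the two partners the barrier in electronic energy at B3LYP-D3(BJ)/def2-SVP in the gas phase is 14.1 kcal/mol higher than counted from the separated molecules. One caution: in a basis of this size each partner borrows the other's basis functions once the two are close, which lowers the complex and the transition state by a few kcal/mol against the separated molecules (basis-set superposition).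

Now hold the structures fixed and swap the method. One set of structures, the saddle point and the minima on both sides as optimised at B3LYP-D3(BJ)/def2-SVP, gives a barrier in electronic energy above the separated molecules in the gas phase of 5.5 kcal/mol at B3LYP-D3(BJ)/def2-SVP, 9.9 kcal/mol at ωB97X-D/6-311+G(d,p), 7.5 kcal/mol at ωB97X-D/def2-SVP and 12.6 kcal/mol at ωB97M-V/def2-TZVP. Read as shifts, with B3LYP-D3(BJ)/def2-SVP as the reference, ωB97X-D/def2-SVP//B3LYP-D3(BJ)/def2-SVP gives a barrier, counted from the separated molecules, that is 2.0 kcal/mol higher, in electronic energy in the gas phase, and with B3LYP-D3(BJ)/def2-SVP as the reference, ωB97X-D/6-311+G(d,p)//B3LYP-D3(BJ)/def2-SVP gives a barrier, counted from the separated molecules, that is 4.4 kcal/mol higher, in electronic energy in the gas phase.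

A continuum solvent is the last thing to vary. The barrier, counted from the separated molecules, rises by 5.6 kcal/mol on the way from the gas phase into a conductor-like polarizable continuum model of toluene, at B3LYP-D3(BJ)/def2-SVP, in electronic energy, and the barrier, counted from the separated molecules, rises by 5.5 kcal/mol on the way from the gas phase into the SMD (solvation model based on density) continuum model of toluene, at B3LYP-D3(BJ)/def2-SVP, in electronic energy. Next, the barrier, counted from the separated molecules, rises by 10.2 kcal/mol on the way from the gas phase into a conductor-like polarizable continuum model of acetonitrile, at B3LYP-D3(BJ)/def2-SVP, in electronic energy, and the barrier, counted from the separated molecules, rises by 10.8 kcal/mol on the way from the gas phase into the SMD (solvation model based on density) continuum model of acetonitrile, at B3LYP-D3(BJ)/def2-SVP, in electronic energy.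

That leaves where the step leads. The path ends with a reaction energy of -20.0 kcal/mol at ωB97M-V/def2-TZVP//B3LYP-D3(BJ)/def2-SVP in the gas phase, in electronic energy, between the minima at the two ends of the path. The starting geometry's method has a reaction energy of -17.8 kcal/mol at B3LYP-D3(BJ)/def2-SVP in the gas phase, in electronic energy, between the minima at the two ends of the path. The step also shows a reaction energy of -28.2 kcal/mol at ωB97M-V/def2-TZVP//B3LYP-D3(BJ)/def2-SVP in the gas phase, in electronic energy, between the separate, relaxed molecules of the two sides. The blind forecast of -21.0 kcal/mol for the reaction energy in electronic energy between the separate, relaxed molecules of the two sides at ωB97M-V/def2-TZVP//B3LYP-D3(BJ)/def2-SVP in the gas phase turned out 7.2 kcal/mol too high.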